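Start with what stays the same on both sides of the step: every bond, the thiophene ring on nitrogen, the fused pair of nitrogen-bearing rings it carries, the ketone joining that pair to a second thiophene, and the branched chain behind the carbonyl. Here is the molecule: `s1cc(c[c:3]1[NH:7][C:2](=[O:6])[CH2:1][CH:4](C)C)-c1n2ncc(C(c3sccc3)=O)c2ncc1` The moving part is C2-N7, the bond from the carbonyl carbon to the nitrogen that holds H7 and the thiophene ring at C3. No bond forms or breaks: this is a rotation around the carbon-nitrogen bond in an N-aryl amide. What does that turn do to the atoms on N7? C3 and H7 trade places: C3 is on the side of O6 at the outset, H7 at the finish. Both energies and geometries were obtained with the neural network potential OrbMol v2.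

The forecaster had only the drawing and the motion to go on. The start looked like the usual arrangement for a secondary amide, with the ring lying away from the methylene C1, staying nearly coplanar with the amide, and enjoying a favourable contact between O6 and the ring's sulfur or its neighbouring hydrogen. In the end form the ring was pushed towards C1 and the branched chain at C4, and the forecaster reasoned that it had to twist out of plane, giving up conjugation and that contact, which placed the end uphill of the start. The barrier, in this thinking, came from breaking the overlap between the nitrogen lone pair and the carbonyl. The aryl group had already drawn away some of that lone pair, the electron-rich thiophene only partly offset the loss, and the isolated molecule had no surroundings to stabilise its polar starting form. At the saddle the forecaster pictured nitrogen pyramidalising and the lone pair leaving the carbonyl, which stretched the axis towards a single bond.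

What did the calculation find? Gas-phase electronic energy is meant, measured from the first minimum. The turn meets a barrier of 18.2 kcal/mol. The path was followed from one initial conformer. Set that beside the forecast: for the barrier the forecast was 16.0 kcal/mol, 2.2 kcal/mol too low. Now take the other energy. The step ends 3.2 kcal/mol above its start. That leaves 15.0 kcal/mol for the reverse step. The guess for end minus start, 3.5 kcal/mol, was 0.3 kcal/mol too high.

Look at the bond itself: how does it respond? C2-N7 moves from 1.37 Å at the outset to 1.47 Å at the top and to 1.39 Å at the finish. The forecast of 1.44 Å for the axis at the transition state ended up 0.03 Å too short. And the nitrogen? The sum of the three bond angles at N7 moves from 360° through about 335° at the top to 360°. And the carbonyl? C2-O6 runs from 1.22 Å at the outset to 1.20 Å at the top and to 1.21 Å at the finish. How far do the atoms on nitrogen swing? The dihedral angle O6-C2-N7-C3 runs from about 0° through -56° at the top to about -175°. At the top the dihedral angle O6-C2-N7-H7 comes to 69°; it is about 180° at the outset and about -5° at the finish. At the top C3 and H7 straddle the carbonyl plane and lean toward O6. Does the motion stay on one bond? C1-C2 turns as well on the way. At the outset the torsion angle C4-C1-C2-O6 is about 60°, at the top 7°, at the finish about 70°. N7-C3 turns as well on the way. The potential was fitted to ωB97M-V in def2-TZVPD. And the route? Only one of the two ways over the top was calculated.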